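Which bonds have to be made and broken in `C/[N:2]=[C:1](\C)[O:6][c:9]1ccccc1C1CC1>>C[N:2]([C:1](C)=[O:6])[c:9]1ccccc1C1CC1`? C9-N2 forms and C9-O6 breaks. As drawn, from left to right, this step is a Chapman rearrangement.

What is the molecule on the left? `C/[N:2]=[C:1](\C)[O:6][c:9]1ccccc1C1CC1` is an aryl imidate. C1 carries a methyl group, a double bond to N2 and a single bond to O6. N2 has two carbon neighbours, C1 and a methyl group. O6 links C1 to C9, a carbon of a benzene ring.

What is the molecule on the right? `C[C:1](=[O:6])[N:2](C)[c:9]1ccccc1C1CC1` is an amide, an isomer of the imidate, and neither side bears a formal charge. C1 carries a methyl group, a double bond to O6 and a single bond to N2. N2 has three carbon neighbours: C1, C9 and its methyl group. O6 is bonded to C1 alone.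

What changes at C1? O6-C1 rises to a double bond, and C1-N2 drops to a single bond. C9 passes from O6 to N2.

What sits beside C9? One ring carbon next to C9 bears a cyclopropyl group, and the other ring carbon next to C9 bears a hydrogen.

By reaction energy is meant the difference between the reactant and the product, each at its lowest located minimum; all energies are electronic energies in the gas phase; the geometries come from B3LYP-D3(BJ)/def2-SVP and stay the same at both levels. This step's reaction energy reads -19.3 kcal/mol at B3LYP/def2-SVP and -21.4 kcal/mol at B3LYP-D3(BJ)/def2-SVP; that is a shift of -2.1 kcal/mol. For this class (151 counted steps), the median shift is -2.4 kcal/mol, with eight of ten between -3.4 kcal/mol and -1.7 kcal/mol; this step, one of those counted, lies inside that span. For a further step in this class, take 2.4 kcal/mol off the value at B3LYP/def2-SVP, and the result estimates its reaction energy at B3LYP-D3(BJ)/def2-SVP, usually to within 1.0 kcal/mol, as far as that span reaches from the median; what the margin covers is the shift's spread among the counted steps, not the error of either level. Applied to this step, the rule turns -19.3 kcal/mol into -21.7 kcal/mol (less 2.4 kcal/mol); the value computed at B3LYP-D3(BJ)/def2-SVP is -21.4 kcal/mol; 0.3 kcal/mol apart, inside the margin.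

How often such an estimate holds was counted on some computed cases of the class; for further cases it may hold less often.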